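The ring of atoms in which the bonds change exists at the saddle point of this step, `CN(C)[C:5]([O:1][C@@H:6](OC(F)(F)F)[CH:3]=[CH2:7])=[CH2:2]>>CN(C)[C:5](=[O:1])[CH2:2][CH2:7]/[CH:3]=[CH:6]/OC(F)(F)F`, where the six reacting atoms C2, C5, O1, C6, C3 and C7 stand in a chair. The reactant as drawn holds these atoms in an open chain. C5 carries the dimethylamino group, a double bond to the methylene end C2, and O1. O1 is joined to C6, a stereocentre that bears one hydrogen, the trifluoromethoxy group and C3. C3 is double-bonded to the methylene end C7. Read along the chain, the atoms run C2, C5, O1, C6, C3, C7, with a double bond at each end and the single bond O1-C6 at the centre. The two termini, C2 and C7, are the atoms that meet: C2-C7 forms as a new carbon-carbon bond, and O1-C6 breaks in the same step. The other four bonds of the ring change their drawn order. C5-O1 rises to a double bond, which turns C5 into the carbonyl carbon of a dimethylamide group. C2-C5 drops to a single bond, and C2 becomes a methylene group beside that carbonyl. C3-C7 also drops to a single bond, and C7 becomes a methylene group bonded to C2 and C3. C6-C3 rises to a double bond, drawn trans in the product. C6 ends as an alkene carbon with one hydrogen and the trifluoromethoxy group, and the stereocentre of the reactant is gone. The dimethylamino group on C5 and the trifluoromethoxy group on C6 stay attached throughout.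

Each number in a solvent rests on single points at the gas-phase geometries, in electronic energy at B3LYP-D3(BJ)/def2-SVP, and is set against the gas phase; the barrier is counted from the minimum at the reactant end of the path; up to 0.5 kcal/mol counts as about the same. The calculation gives the step a barrier of 19.0 kcal/mol in the gas phase. For acetonitrile, the conductor-like model lowers the barrier by 0.3 kcal/mol; SMD lowers it by 0.3 kcal/mol: both count as about the same as in the gas phase. For toluene, the conductor-like model lowers the barrier by 0.1 kcal/mol; SMD lowers it by 0.4 kcal/mol: both count as about the same as in the gas phase. Between the two solvents in the conductor-like model the barrier differs by 0.2 kcal/mol, which counts as about the same. By charge is meant the IAO charge. The labelled atoms are C2, C5, O1, C6, C3 and C7 as drawn, and the bonds that change at them are C2-C7, which forms, O1-C6, which breaks, C5-O1 and C6-C3, which rise to double bonds, and C2-C5 and C3-C7, which drop to single bonds. The labelled atoms bear about as much charge, whatever its sign, at the transition state as at the reactant end of the path. In every 100 steps computed alike whose labelled atoms bear about as much charge, signs aside, at the transition state, acetonitrile in the conductor-like model lowers the barrier in 51, raises it in 16 and leaves it about the same in 33: this step belongs to the 33 with about the same barrier; in SMD acetonitrile leaves this step's barrier about the same.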